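Student: How high is the barrier for `C[C:2](=[O:8])[O:9][CH2:3][CH2:5]OC(=O)C(F)(F)F` to split into `CC(=O)O` and `C=COC(=O)C(F)(F)F`, and what does the transition state look like?

Tutor: The forecaster's first thought on seeing these structures was of a cyclic elimination, in which the carbonyl oxygen O8 of the acetate would pull H5 off C5 as C3-O9 broke. Let us follow that thought through the drawing. C3 carries O9 of the acetate, C5 carries H5 and the trifluoroacetoxy group, and C3 and C5 are bonded to each other. H5-O8 forms, H5-C5 breaks and C3-O9 breaks. C5-C3 rises to a double bond, O9-C2 rises to a double bond and C2-O8 drops to a single bond. The atoms C2, O8, H5, C5, C3 and O9 make up a ring of six atoms at the transition state.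

The forecaster then turned to the trifluoroacetoxy group. It reasoned that this group would make H5 slightly more acidic and would help the hydrogen transfer. It also thought that the group would slightly disfavour the positive character developing at C3. With the group on the neighbouring carbon, the forecaster expected a small net effect on the barrier. The forecaster reasoned that no catalyst would be available to ease the step, and it settled on a figure for the barrier from there. At the transition state, it pictured C3-O9 as strongly stretched and H5-O8 as partly formed. The forecaster concluded that the transition state should be central overall.

Now for the calculation, and one convention for all that comes: unless something else is named, an energy here is an electronic energy at ωB97M-V/def2-TZVP on geometries from B3LYP-D3(BJ)/def2-SVP in the gas phase, and a barrier is counted from the reactant at its lowest located minimum. Between the two sides the calculation has an 18.9 kcal/mol reaction energy in electronic energy between the separate, relaxed molecules of the two sides at ωB97M-V/def2-TZVP//B3LYP-D3(BJ)/def2-SVP in the gas phase. For the climb from the reactant it gives a barrier of 54.9 kcal/mol in electronic energy above the reactant at its lowest located minimum at ωB97M-V/def2-TZVP//B3LYP-D3(BJ)/def2-SVP in the gas phase. The blind forecast of 45.0 kcal/mol for the barrier in electronic energy above the reactant at its lowest located minimum at ωB97M-V/def2-TZVP//B3LYP-D3(BJ)/def2-SVP in the gas phase came out 9.9 kcal/mol too low.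

The saddle point has a single imaginary frequency of 1258i cm-1. Of the stretching of the three forming and breaking bonds in the imaginary mode, H5-C5 makes up 53%. For the new bond to the hydrogen, of the stretching of the three forming and breaking bonds in the imaginary mode, H5-O8 makes up 45%. For the carbon-oxygen bond, of the stretching of the three forming and breaking bonds in the imaginary mode, C3-O9 makes up 2%. The path has a single stage. Along the path H5-O8 and C3-O9 change together, and along the path H5-C5 and C3-O9 change together.

Take the hydrogen next. The path starts with an H5-C5 distance of 1.10 Å at the reactant end of the path and reaches an H5-C5 distance of 1.48 Å at the transition state. On the oxygen side, the computed path ends with an H5-O8 distance of 0.97 Å at the product end of the path, and the saddle point has an H5-O8 distance of 1.16 Å at the transition state. The forecast of 1.30 Å for H5-O8 came out 0.14 Å too long, which counts as a hit.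

The bond to the leaving acetate comes next, starting with a C3-O9 distance of 1.43 Å at the reactant end of the path and arriving at a C3-O9 distance of 1.84 Å at the transition state. The forecast of 2.05 Å for C3-O9 came out 0.21 Å too long.

To see how far each bond has come, we need two terms: the charges are IAO charges and the bond orders are of Wiberg's kind, in the IAO basis, at B3LYP-D3(BJ)/def2-SVP. The optimised structure has a bond order of 0.49 for H5-O8 at the transition state, a bond order of 0.35 for H5-C5 and a bond order of 0.49 for C3-O9. In the rest of the ring it has a bond order of 1.32 for C5-C3, a bond order of 1.44 for O9-C2 and a bond order of 1.37 for C2-O8. The migrating hydrogen goes from 0.16 e on H5 at the reactant end of the path to 0.29 e on H5 at the transition state. Its old partner goes from -0.06 e on C5 at the reactant end of the path to -0.19 e on C5 at the transition state.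

Now the progress of each bond. H5-O8 stands at 59% of its change in bond order. H5-C5 stands at 62% of its change in bond order. C3-O9 stands at 48% of its change in bond order. Over all three, the three forming and breaking bonds have made 56% of their change in bond order on average. The blind forecast that the transition state would be central holds: the transition state is central.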